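Start with the frontier orbitals of the two molecules: partner A is `[O-:3][C:2](=C(Cl)Cl)[NH+:4]1CCC1`, which bears C2, O3, N4 and H4, and partner B is `[OH2:1]`, which bears O1 and H1. Partner A has the HOMO of partner A at -5.5 eV at B3LYP-D3(BJ)/ma-def2-SVP (with p functions on hydrogen) and the LUMO of partner A at -0.2 eV at B3LYP-D3(BJ)/ma-def2-SVP (with p functions on hydrogen). Partner B has the HOMO of partner B at -8.8 eV at B3LYP-D3(BJ)/ma-def2-SVP (with p functions on hydrogen) and the LUMO of partner B at 1.2 eV at B3LYP-D3(BJ)/ma-def2-SVP (with p functions on hydrogen). Which pairing of an occupied orbital with an empty one lies closer? Across the two molecules, the gap from the HOMO of partner B to the LUMO of partner A at B3LYP-D3(BJ)/ma-def2-SVP (with p functions on hydrogen), 8.7 eV, is larger than the gap from the HOMO of partner A to the LUMO of partner B at B3LYP-D3(BJ)/ma-def2-SVP (with p functions on hydrogen), 6.8 eV.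

What do these partners become? The reaction as drawn is `ClC(Cl)=[C:2]([NH+:4]1CCC1)[O-:3].[OH2:1]>>ClC(Cl)=[C:2]([N:4]1CCC1)[OH:3].[OH2:1]`. As drawn, from left to right, this step is a proton transfer step of an addition of a nitrogen nucleophile to a heterocumulene (the proton moves in the zwitterion over one relay molecule).

What stands around the reacting atoms? Partner A holds a four-membered ring of three carbons and one nitrogen. That nitrogen is N4, and it carries H4 and a formal positive charge. C2 is bonded to N4 and to O3, which carries a formal negative charge, and a double bond links C2 to a carbon bearing two chlorines. In partner B, O1 bears H1 and one further hydrogen, and that hydrogen stays on O1 on the right-hand side.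

Which bonds have to change? H4-O1 and O3-H1 form, while H4-N4 and O1-H1 break. On the product side N4 is neutral, O3 bears the former H1, and O1 bears the former H4. How long are these four bonds at the saddle point, and how far has each one come there?

The saddle point has a single imaginary frequency of 1275i cm-1. Its optimised structure shows H4-O1 at 1.29 Å and O3-H1 at 1.15 Å and H4-N4 at 1.22 Å and O1-H1 at 1.28 Å at the transition state.

Where does this structure lie between the two ends? By bond order is meant the Wiberg bond order in the IAO basis, by charge the IAO charge, at B3LYP-D3(BJ)/ma-def2-SVP (with p functions on hydrogen). In the calculation, on average the four forming and breaking bonds stand at 51% of their change in bond order at the transition state, and the saddle point is central.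

Which of the two forming bonds has come further? At the transition state, O3-H1 is further along than H4-O1, and the bond order of H4-O1 at the transition state, 0.38, is smaller than that of O3-H1, 0.49.

And the two breaking bonds? At the transition state, O1-H1 is further along than H4-N4, and the bond order of O1-H1 at the transition state, 0.38, is smaller than that of H4-N4, 0.51.

How do the bonds to H4 behave along the path? Along the path H4-O1 and H4-N4 change together. Does the change come in one stage or in two? Along the path the bonds change in one stage.

What becomes of the charge on O3, the atom that receives H1? O3 carries a charge of -0.62 e on O3 at the reactant end of the path and a charge of -0.55 e on O3 at the transition state.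

Only now comes the question of height, and for that the energy convention is needed: energies are given in electronic energy with zero-point energy at ωB97M-V/def2-TZVP//B3LYP-D3(BJ)/ma-def2-SVP (with p functions on hydrogen) in a conductor-like polarizable continuum model of water and a barrier is counted from the separated molecules, unless something else is named; the geometries were optimised in that medium too. How high is the climb to this saddle point? The calculation puts it at a barrier of 5.9 kcal/mol at ωB97M-V/def2-TZVP//B3LYP-D3(BJ)/ma-def2-SVP (with p functions on hydrogen) in a conductor-like polarizable continuum model of water, in electronic energy with zero-point energy, above the separated molecules.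

Where does the step end? Between its two sides lies a reaction energy of -2.9 kcal/mol at ωB97M-V/def2-TZVP//B3LYP-D3(BJ)/ma-def2-SVP (with p functions on hydrogen) in a conductor-like polarizable continuum model of water, in electronic energy with zero-point energy, between the separate, relaxed molecules of the two sides.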